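`Fc1cc(F)cc([C:8]2=[CH:7][C@@H:3]3O[C@H:9]2[CH:5]=[CH:1]3)c1>>Fc1cc(F)cc([C:8]#[CH:7])c1.o1[cH:3][cH:1][cH:5][cH:9]1`

`CC(C)O[C:8]1=[CH:7][C@H:3]2O[C@@H:9]1[CH:5]=[CH:1]2>>CC(C)O[C:8]#[CH:7].o1[cH:3][cH:1][cH:5][cH:9]1`

The pair shown is made of two reactions of a single class: each time, from left to right as drawn, a retro-Diels-Alder loss of an alkyne from a 7-oxanorbornadiene to a furan.

The single change between the two structures lies at C8: the 3,5-difluorophenyl member bears a 3,5-difluorophenyl group there, joined through a ring carbon, and the isopropoxy member bears an isopropoxy group, joined through its oxygen. On the left-hand side of each reaction stands one bicyclic molecule. In it an oxygen bridges C3 and C9 of a carbon ring whose double bonds are C8-C7 and C1-C5. On the right-hand side stand two molecules, a terminal alkyne and furan. The furan is the same molecule in the two reactions; it contains C1, C3, C5, C9 and the bridging oxygen, while the alkyne contains C7 and C8. Two bonds are gone on the right-hand side, C3-C7 and C9-C8, and no bond joins the two molecules. C3-C1 and C5-C9 rise to double bonds, C1-C5 drops to a single bond, and C8-C7 rises to a triple bond. The changed group therefore sits directly on an atom whose bonds change. On the left-hand side, its carbon neighbours at C8 are C7 and C9. On the right-hand side it stands on the alkyne carbon C8, whose partner C7 carries a hydrogen, and the furan holds no part of it.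

Both reaction energies are defined alike: the difference between the separate, relaxed molecules of the two sides, with the left-hand side subtracted; only the level changes; the reaction energies stay electronic and in the gas phase; lower means more negative or less positive, and a lower member is named only where the two differ by more than 1.0 kcal/mol; the structures of reactants and products were optimised once, at B3LYP-D3(BJ)/def2-SVP, and both levels use them.

The 3,5-difluorophenyl member has a reaction energy of 13.0 kcal/mol at B3LYP-D3(BJ)/def2-SVP, the isopropoxy member one of 19.1 kcal/mol: a difference of 6.1 kcal/mol, and the 3,5-difluorophenyl member lies lower.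

For the reaction energy at ωB97M-V/def2-TZVP the calculation returns 14.9 kcal/mol for the 3,5-difluorophenyl member and 22.0 kcal/mol for the isopropoxy member; the 3,5-difluorophenyl member's reaction energy is the lower of the two, by 7.1 kcal/mol.

Run the isopropoxy member's reaction forwards and the 3,5-difluorophenyl member's backwards, on paper: the energy of that exchange is the isopropoxy member's reaction energy less the 3,5-difluorophenyl member's.

The step from B3LYP-D3(BJ)/def2-SVP to ωB97M-V/def2-TZVP changes the reaction energy of the 3,5-difluorophenyl member by +1.9 kcal/mol and that of the isopropoxy member by +2.9 kcal/mol; the difference was +6.1 kcal/mol and becomes +7.1 kcal/mol: a change of 1.0 kcal/mol.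

For 202 counted pairs from 157 reactions of the class, signs aside, the median is 1.8 kcal/mol for a reaction energy's shift and 0.4 kcal/mol for a difference's change, and 1.2 kcal/mol bounds the change in eight pairs out of ten; 108 pairs can be ranked at B3LYP-D3(BJ)/def2-SVP, and at ωB97M-V/def2-TZVP the ranking is unchanged in 98, reversed in none and lost, as too close, in 10; the pairs counted for the class include this pair.

On a further pair from this class, take the difference as it stands at B3LYP-D3(BJ)/def2-SVP and use that value at ωB97M-V/def2-TZVP: eight pairs out of ten stay within 1.2 kcal/mol; the lower member stays the lower in 98 of 108 pairs that can be ranked; for a single reaction energy the median shift is 1.8 kcal/mol: at least twice a difference's 0.4 kcal/mol; whether either level is right in itself, these counts do not say.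

This pair: a change of 1.0 kcal/mol in the difference, within the 1.2 kcal/mol that covers eight pairs in ten; the 3,5-difluorophenyl member stays the lower member, at B3LYP-D3(BJ)/def2-SVP and at ωB97M-V/def2-TZVP.

How often such an estimate holds was counted on some computed cases of the class; for further cases it may hold less often.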